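Take the drawing: `C[C@H]1CC[C@@H](CC1)CN1C(CN(c2cn[nH:3][c:9](=[O:5])c2Cl)CC1)=O.[OH2:4]>>C1C(=O)N(CCN1c1c(Cl)[c:9]([n:3]nc1)[OH:5])C[C@H]1CC[C@@H](CC1)C.[OH2:4]`.

The forecaster pictured the water as a bridge across the ring amide unit. The water would give H4 to O5 and take H3 from N3. The forecaster reasoned that this shuttle would make the step easier than a direct shift of the proton. It thought that a single water would still give a tight ring with bent transfers, and that the step would not be easy. The forecaster thought the neighbouring ring nitrogen would make the proton on N3 fairly acidic, which should help. It reasoned that the chlorine beside C9 would slightly lower the basicity of O5. The amino substituent on the ring should push electron density toward O5, and the two effects should roughly cancel. The cyclohexyl and piperazinone portions were thought to be spectators. The forecaster inferred its figure for the barrier from these points.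

The forecaster argued that water alone would be a poor acid and a poor base, so both transfers should run together. The forecaster pictured H4 roughly shared between O4 and O5, with H4-O4 stretched. It expected H3 to have moved a good part of its distance toward O4 as well. It reasoned that a bond to nitrogen stretched toward an oxygen acceptor should be long at such a point. The forecaster was shown the drawings, the changing bonds, the method and the questions, and no number.

The step is a proton shift from a nitrogen to the oxygen of the carbonyl group beside it, with water carrying the proton.

Barriers count from the complex of the two partners, as gas-phase electronic energy.

OrbMol v2 (a neural network potential) yielded both energies and geometries. The potential stands in for ωB97M-V/def2-TZVPD. Electronic energies were corrected by a small network taught on related steps at the potential's target DFT level.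

For this step the computation yields a barrier that comes to 18.6 kcal/mol. The blind forecast of 21.0 kcal/mol for the barrier ended up 2.4 kcal/mol too high. This step carries a 5.9 kcal/mol reaction energy, between the path's two minima, the products staying together as one complex. The barrier starts from a single arrangement and conformer of the partners, and a lower one may exist.

Now the bonds. The Wiberg bond orders were taken from GFN2-xTB. Two bonds form, O5-H4 and H3-O4. O5-H4 at the saddle point, 1.19 Å, and H3-O4, 1.21 Å, are about the same. The two carry an O5-H4 bond order of 0.45 in the transition state and an H3-O4 bond order of 0.48. On the other side of the step the computed structure has an O5-H4 length of 0.99 Å at the product end and H3-O4 at 0.98 Å at the end of the path. The carbonyl bond shows a C9-O5 bond order of 1.33 at the saddle point.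

Two bonds break. The ring nitrogen gives up H3, and that bond carries an N3-H3 bond order of 0.40. Its lengths are N3-H3 at 1.02 Å at the path's start and N3-H3 at 1.29 Å in the transition state. The forecast of 1.30 Å for N3-H3 came out 0.01 Å too long. Water gives up H4, and that bond carries an H4-O4 bond order of 0.40. Its lengths are H4-O4 at 0.98 Å at the reactant end and H4-O4 at 1.25 Å in the transition state. The guess of 1.20 Å for H4-O4 ended up 0.05 Å too short. Zero-point energy is left out of the electronic energies, while a hydrogen moves in this step.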